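In `CS/[CH:4]=[CH:2]/[CH:9]=[CH2:6].C[C:3]#[C:5]C#N>>CS[C@H:4]1[CH:2]=[CH:9][CH2:6][C:5](C#N)=[C:3]1C`, a methylthio group sits on C4, at one end of the carbon chain C4, C2, C9, C6, and C6 is a bare methylene end. On the other partner, C3 carries a methyl group and C5 carries a cyano group.

As drawn, from left to right, this step is a Diels-Alder reaction with an alkyne as the dienophile.

Which bonds change? Two bonds form, C6-C5 and C4-C3. C9-C2 rises to a double bond, C6-C9 and C2-C4 each drop to a single bond, and C3-C5 drops from a triple to a double bond. The product `CS[C@H]1C=CCC(C#N)=C1C` has a six-membered ring.

What should this cost? From the structures one would expect the methylthio group to raise the filled frontier orbital of the diene and the cyano group to lower the empty frontier orbital of the alkyne. The forecaster reasoned that joining C4 to the methyl-bearing C3 was the less favoured way round. It expected the barrier to lie above that of an unhindered activated pair and to include the cost of bringing the diene into its reactive shape.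

What should the step release? The forecaster judged that the energy released should be large, since a triple bond and a diene would be traded for two sigma bonds and a new ring. It expected the substituents and the lost conjugation of the thioether and the alkyne to trim that a little.

How high is the climb? Unless something else is named, barriers are counted from the separated molecules and given in electronic energy, in the gas phase, at ωB97M-V/def2-TZVP//B3LYP-D3(BJ)/def2-SVP. The calculation finds a barrier of 22.3 kcal/mol in electronic energy above the separated molecules at ωB97M-V/def2-TZVP//B3LYP-D3(BJ)/def2-SVP in the gas phase. On the height of this climb, the blind forecast of 23.0 kcal/mol for the barrier in electronic energy above the separated molecules at ωB97M-V/def2-TZVP//B3LYP-D3(BJ)/def2-SVP in the gas phase turned out 0.7 kcal/mol too high, which counts as a hit.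

What happens to that number when the kind of energy changes? Zero-point energy is the vibrational energy that a molecule keeps even at absolute zero. Counting it, the saddle point stands at a barrier of 23.7 kcal/mol in electronic energy with zero-point energy above the separated molecules at ωB97M-V/def2-TZVP//B3LYP-D3(BJ)/def2-SVP in the gas phase. Enthalpy comes next, with a barrier of 22.9 kcal/mol in enthalpy above the separated molecules at ωB97M-V/def2-TZVP//B3LYP-D3(BJ)/def2-SVP in the gas phase. The step to free energy brings a barrier of 36.5 kcal/mol in free energy (harmonic, 1 atm) above the separated molecules at ωB97M-V/def2-TZVP//B3LYP-D3(BJ)/def2-SVP in the gas phase. Treating the low modes separately yields a barrier of 36.5 kcal/mol in free energy (low modes after Grimme, 1 atm) above the separated molecules at ωB97M-V/def2-TZVP//B3LYP-D3(BJ)/def2-SVP in the gas phase. A change of standard state gives a barrier of 34.6 kcal/mol in free energy (harmonic, 1 M) above the separated molecules at ωB97M-V/def2-TZVP//B3LYP-D3(BJ)/def2-SVP in the gas phase. With both changes in place, the saddle point stands at a barrier of 34.6 kcal/mol in free energy (low modes after Grimme, 1 M) above the separated molecules at ωB97M-V/def2-TZVP//B3LYP-D3(BJ)/def2-SVP in the gas phase.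

And with the geometries kept and the level changed? The barrier in electronic energy above the separated molecules in the gas phase, always with the saddle point and the minima on both sides as optimised at B3LYP-D3(BJ)/def2-SVP, comes to 16.5 kcal/mol at B3LYP-D3(BJ)/def2-SVP, 19.4 kcal/mol at B3LYP-D3(BJ)/def2-TZVP, 20.7 kcal/mol at M06-2X/6-311+G(d,p), 14.8 kcal/mol at PBE0-D3(BJ)/def2-SVP and 22.3 kcal/mol at ωB97M-V/def2-TZVP. Measured from the level of the geometries themselves, in electronic energy in the gas phase, the change from B3LYP-D3(BJ)/def2-SVP to B3LYP-D3(BJ)/def2-TZVP//B3LYP-D3(BJ)/def2-SVP raises the barrier, counted from the separated molecules, by 2.9 kcal/mol. Next, in electronic energy in the gas phase, the change from B3LYP-D3(BJ)/def2-SVP to M06-2X/6-311+G(d,p)//B3LYP-D3(BJ)/def2-SVP raises the barrier, counted from the separated molecules, by 4.2 kcal/mol. Finally, in electronic energy in the gas phase, the change from B3LYP-D3(BJ)/def2-SVP to PBE0-D3(BJ)/def2-SVP//B3LYP-D3(BJ)/def2-SVP lowers the barrier, counted from the separated molecules, by 1.7 kcal/mol.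

Where does the step lead? The path shows a reaction energy of -57.9 kcal/mol in electronic energy between the minima at the two ends of the path at ωB97M-V/def2-TZVP//B3LYP-D3(BJ)/def2-SVP in the gas phase. It also shows a reaction energy of -55.4 kcal/mol in electronic energy between the minima at the two ends of the path at B3LYP-D3(BJ)/def2-SVP in the gas phase. The step has a reaction energy of -64.6 kcal/mol in electronic energy between the separate, relaxed molecules of the two sides at ωB97M-V/def2-TZVP//B3LYP-D3(BJ)/def2-SVP in the gas phase. The blind forecast of -50.0 kcal/mol for the reaction energy in electronic energy between the separate, relaxed molecules of the two sides at ωB97M-V/def2-TZVP//B3LYP-D3(BJ)/def2-SVP in the gas phase turned out 14.6 kcal/mol too high.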